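At the reactant end of the path, the atoms are bonded as on the left of this reaction: `C/[N+:2]([CH2-:9])=[CH:4]\c1ccc(F)cc1.Cl[C:3]#[CH:7]>>C[N:2]1[CH2:9][CH:7]=[C:3](Cl)[C@H:4]1c1ccc(F)cc1`. As drawn, from left to right, this step is a 1,3-dipolar cycloaddition of an azomethine ylide to an alkyne. Read the left side atom by atom. N2 carries a methyl group and the formal positive charge, and it is joined to C9 and C4. C9 is a methylene end with the formal negative charge. C4 is doubly bonded to N2 and carries a hydrogen and a phenyl ring with fluorine at its para position. In the other partner, C3 carries the chlorine, C7 carries a hydrogen, and the two are joined by a triple bond.

The right side of the reaction names what must happen. Two bonds form: C4-C3, which joins the aryl-bearing carbon to the chlorine-bearing carbon, and C9-C7, which joins the methylene end to the hydrogen-bearing alkyne carbon. A ring of five atoms is drawn, N2, C9, C7, C3 and C4, with the methyl group on N2. C4-N2 drops to a single bond. C3 and C7 are drawn with a double bond in that ring, and C4 is drawn as a stereocentre. The two formal charges on the left have no counterpart on the right.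

For what comes next, unless something else is named, an energy here is an electronic energy at B3LYP-D3(BJ)/def2-SVP in the gas phase and a barrier is counted from the complex of the two partners, and the bond orders are of Wiberg's kind, in the IAO basis. The atoms to watch are the pairs C4 with C3 and C9 with C7. 2% of the way along the stretch of the path in which the bonds change, the electronic energy at B3LYP-D3(BJ)/def2-SVP in the gas phase lies 1.8 kcal/mol above the complex of the two partners; C4-C3 measures 2.82 Å (bond order 0.06), C9-C7 measures 2.77 Å (0.08).

Where does the transition state lie? The transition state comes at 19% of the stretch of the path in which the bonds change. At that saddle point the calculation places a 2.8 kcal/mol barrier at B3LYP-D3(BJ)/def2-SVP in the gas phase, in electronic energy, above the complex of the two partners. Beside it stands a 3.1 kcal/mol barrier at ωB97M-V/def2-TZVP//B3LYP-D3(BJ)/def2-SVP in the gas phase, in electronic energy, above the complex of the two partners. How far have the bond orders of C4-C3 and C9-C7 moved at that point? The two forming bonds have made 15% of their change in bond order at the transition state, on average: by that measure (under 40% early, over 60% late) it is early; where it lies on the way, in per cent of the stretch, is another measure.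

Now C4-C3 and C9-C7 again. 52% of the way along the stretch of the path in which the bonds change, the electronic energy at B3LYP-D3(BJ)/def2-SVP in the gas phase lies 11.0 kcal/mol below the complex of the two partners; C4-C3 measures 2.15 Å (bond order 0.53), C9-C7 measures 2.17 Å (0.58). From the point at 52% of that stretch the energy has 73.1 kcal/mol yet to fall to the minimum at the product end of the path. The calculation gives a -84.1 kcal/mol reaction energy at B3LYP-D3(BJ)/def2-SVP in the gas phase, in electronic energy, between the minima at the two ends of the path.

Do C4-C3 and C9-C7 change together or one after the other? Along the path C9-C7 and C4-C3 change together. Taken bond by bond, C9-C7 has made half of its change by 47% of the stretch of the path in which the bonds change, and C4-C3 has made half of its change by 49% of that stretch.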